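Reading the drawing `C[c:9]1[n:6][n:3](C2CCCC2)[c:5](=O)[o:1]1>>C[C:9]#[N+:6][N-:3]C1CCCC1.O=[C:5]=[O:1]` for the groups at the reacting atoms: a methyl group sits on C9, a cyclopentyl group on N3, and C5 carries a carbonyl oxygen outside the ring. As drawn, from left to right, this step is a loss of carbon dioxide from a 1,3,4-oxadiazol-2(3H)-one to a nitrile imine.

The left side is one molecule, `C[c:9]1[n:6][n:3](C2CCCC2)[c:5](=O)[o:1]1`, with a five-membered ring of two carbons, two adjacent nitrogens and one oxygen. Going round it gives C9, N6, N3, C5 and O1, and O1 closes the ring back to C9. N6 carries no substituent; its only neighbours are C9 and N3. The right side holds two molecules. One is `C[C:9]#[N+:6][N-:3]C1CCCC1`, an open chain of C9, N6 and N3, with the cyclopentyl group at its N3 end. In it, C9-N6 is drawn as a triple bond, N6 has a formal plus charge and N3 a formal minus charge. The other is `O=[C:5]=[O:1]`, a linear molecule in which C5 is double-bonded to two oxygens, one of them O1. Two bonds are gone on the product side, C9-O1 and N3-C5, and both belong to the ring. The product side has no bond between atoms that are unconnected on the left. C5-O1 rises to a double bond.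

The two levels differ in how the energy is computed, not in the structures: the geometries are those of B3LYP-D3(BJ)/def2-SVP; the energies are electronic, in the gas phase; reaction energies are differences between the separate, relaxed molecules of the two sides. The reaction energy of this step is 45.9 kcal/mol at B3LYP/def2-SVP, 50.6 kcal/mol at B3LYP-D3(BJ)/def2-SVP: the reaction energy shifts by +4.7 kcal/mol. Over 111 counted steps of this class, shifts run from +3.9 kcal/mol to +5.1 kcal/mol in eight cases of ten, with a median of +4.6 kcal/mol; this step, one of those counted, lies inside that span. As to a further step of the class, the class's rule gives that step's reaction energy at B3LYP-D3(BJ)/def2-SVP as the one at B3LYP/def2-SVP plus 4.6 kcal/mol, usually to within 0.7 kcal/mol (how far that span reaches from its median); it is the shift's spread that the margin measures: how near either level comes to the true value is another matter. This step by the rule: 45.9 kcal/mol plus 4.6 kcal/mol comes to 50.5 kcal/mol; the value computed at B3LYP-D3(BJ)/def2-SVP is 50.6 kcal/mol, 0.1 kcal/mol away, inside the margin.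

How often such an estimate holds was counted on some computed cases of the class; for further cases it may hold less often.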